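`c1cc(-c2ccoc2)[n:8][c:2]([N:7]=[N+:9]=[N-:1])c1>>c1cc(-c2ccoc2)[n:8]2[n:1][n:9][n:7][c:2]2c1`

`CC(=O)N(C)c1ccc[c:2]([N:7]=[N+:9]=[N-:1])[n:8]1>>CC(=O)N(C)c1ccc[c:2]2[n:7][n:9][n:1][n:8]12`

Read from left to right, both reactions drawn here are of one class: each is an azide-tetrazole ring closure.

Only one thing differs between the two structures: the 3-furyl member carries a furan ring, bonded through one of its carbons, where the acetyl(methyl)amino member carries an amide nitrogen bearing one methyl and one acetyl. Everything else is common to both. Each reactant is a pyridine ring with an azide chain on C2. The chain runs from C2 through N7 and N9 to N1, with N9 drawn with a formal positive charge and N1 with a formal negative one. C2 is bonded directly to the ring nitrogen N8, so a ring of five atoms closes when the chain end N1 bonds to N8. In both members, N8-N1 is the one new bond, and no bond breaks as drawn. C2-N7 gains double-bond character. The changed group sits on no reacting atom: it stands on the ring carbon on the far side of N8 from C2, next to N8. Each product is a fused bicycle: a tetrazole ring made of N8, N1, N9, N7 and C2, sharing the N8-C2 bond with the six-membered ring. The changed group stays on its carbon, beside N8.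

Electronic energy and the gas phase apply to every barrier here; one set of geometries, from B3LYP-D3(BJ)/def2-SVP, serves both levels; both members' barriers are counted from the reactant at its lowest located minimum; at 1.0 kcal/mol or less a gap counts as too close to call.

At M06-2X/def2-TZVP the barrier is 22.8 kcal/mol for the 3-furyl member and 24.6 kcal/mol for the acetyl(methyl)amino member: the 3-furyl member has the lower barrier, by 1.8 kcal/mol.

At ωB97M-V/def2-TZVP one finds a barrier of 19.5 kcal/mol for the 3-furyl member and of 21.3 kcal/mol for the acetyl(methyl)amino member; the 3-furyl member's is the lower by 1.8 kcal/mol.

The change from M06-2X/def2-TZVP to ωB97M-V/def2-TZVP moves the 3-furyl member's barrier by -3.3 kcal/mol and the acetyl(methyl)amino member's by -3.3 kcal/mol: taken as the acetyl(methyl)amino member's barrier less the 3-furyl member's, the gap is +1.8 kcal/mol before the change and after, the same to the tenth.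

With 442 pairs of 386 reactions of this class counted, the same change of level moves a barrier by 3.5 kcal/mol in the median and a pair's gap by 0.1 kcal/mol, sizes without sign; eight of ten gaps move by 0.1 kcal/mol or less; counted over the 61 pairs whose gap is called at M06-2X/def2-TZVP: the same order at ωB97M-V/def2-TZVP in 54, the other order in none, too close to call in 7; this pair is among those counted.

Should a further pair of this class come up, what the gap is at M06-2X/def2-TZVP serves as the estimate at ωB97M-V/def2-TZVP, and eight of ten stay within 0.1 kcal/mol of that; the barriers themselves move at least twice as far: 3.5 kcal/mol in the median against 0.1 kcal/mol; none of these numbers says how accurate either level is.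

For this pair the gap's move is 0.0 kcal/mol: within the 0.1 kcal/mol that covers eight cases of ten; and the order stands: the lower barrier is the 3-furyl member's at M06-2X/def2-TZVP and at ωB97M-V/def2-TZVP.

How often such an estimate holds was counted on some computed cases of the class; for further cases it may hold less often.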